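The bonds to be made and broken carry their atom labels in the reaction `CC(=O)[N-:3][N+:4](C)=[CH2:2].CO/[CH:1]=[CH:8]/C>>CO[C@H:1]1[N:3](C(C)=O)[N:4](C)[CH2:2][C@@H:8]1C`. The step drawn here, read from left to right, is a 1,3-dipolar cycloaddition of an azomethine imine to an alkene. Two bonds form, C2-C8 and N3-C1, and none breaks outright. C2-N4, the double bond of the azomethine imine, drops to a single bond, and C8-C1, the double bond of the alkene, drops to a single bond. The azomethine imine `[CH2:2]=[N+:4](C)[N-:3]C(C)=O` is an open chain of C2, N4 and N3: C2 is a methylene end, N4 bears a methyl group and the formal positive charge, and N3 bears an acetyl group and the formal negative charge. The alkene `C/[CH:8]=[CH:1]/OC` is drawn trans: C1 bears a methoxy group and one hydrogen, and C8 bears a methyl group and one hydrogen. In the product `CO[C@@H:1]1[C@@H:8](C)[CH2:2][N:4](C)[N:3]1C(C)=O`, a five-membered ring runs through C1, N3, N4, C2 and C8, and both formal charges are gone. C1 there carries the methoxy oxygen and N3 side by side, and both C1 and C8 are drawn as stereocentres. A solvent model enters by single points alone, on the geometries optimised in the gas phase; all barriers rest on electronic energies from B3LYP-D3(BJ)/def2-SVP; a barrier is counted from the separated molecules. The path computed for this step runs through the endo saddle point. Endo and exo go by the alkene's methyl group here, and not by its ether group. In the gas phase this step's barrier is 7.1 kcal/mol; in a conductor-like polarizable continuum model of toluene it is 7.9 kcal/mol, a shift of +0.8 kcal/mol with the change of medium. Among the steps counted for the class, 222 in all, this change of medium moves the barrier by +1.6 kcal/mol in the median; +0.8 kcal/mol to +2.6 kcal/mol covers eight of ten steps; this step, itself counted, lies at the lower edge of that span. Where a further step of this class comes in, add 1.6 kcal/mol to its barrier in the gas phase to estimate the one in the conductor-like model of toluene, in most cases within 1.0 kcal/mol (so far does the span reach from its median); such a margin leaves the continuum model's own error aside; more than half of the median shift is margin here (1.0 kcal/mol of 1.6 kcal/mol): the direction carries to a further step, the size much less so. Taking this step as the case, 7.1 kcal/mol plus 1.6 kcal/mol is 8.7 kcal/mol, and the calculation in the conductor-like model of toluene has 7.9 kcal/mol, a distance of 0.8 kcal/mol, inside the margin; with nothing added the gap would be the same, 0.8 kcal/mol.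

How often such an estimate holds was counted on some computed cases of the class; for further cases it may hold less often.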